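`CC(=O)O/[CH:6]=[CH:5]/[CH2:7][O:4][CH:3]=[CH2:8]`

The ring in which the bonds change has six atoms, C6, C5, C7, O4, C3 and C8, and at the transition state it has the shape of a chair. In the reactant, `C=COC/C=C/OC(C)=O`, these six atoms are still an open chain, labelled `CC(=O)O/[CH:6]=[CH:5]/[CH2:7][O:4][CH:3]=[CH2:8]`. C6 and C8 are the two ends of that chain. C6 is double-bonded to C5, C5 is singly bonded to the methylene carbon C7, C7 is bonded to the ether oxygen O4, O4 is bonded to C3, and C3 is double-bonded to the terminal methylene carbon C8. The chain therefore carries one carbon-carbon double bond at each end, with the oxygen between them. Its one substituent is an acetoxy group, attached through its ester oxygen to C6. Besides that group, C6 bears one hydrogen, as do C5 and C3, while C7 and C8 bear two hydrogens each.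

In this step, C8-C6 forms and joins the two ends of the chain, while O4-C7 breaks in its middle. C3-O4 rises to a double bond, and C8-C3 drops to a single bond. On the other side of the ring, C7-C5 rises to a double bond, and C5-C6 drops to a single bond.

The product, `C=C[C@@H](CC=O)OC(C)=O`, labelled `CC(=O)O[C@H:6]([CH2:8][CH:3]=[O:4])[CH:5]=[CH2:7]`, is again an open chain. C3 and O4 now make up an aldehyde group, and C8 is the methylene carbon attached to it. C5 and C7 make up a terminal vinyl group, with C7 as its methylene end. The acetoxy group remains on C6, which now bears four different groups: that acetoxy group, one hydrogen, the methylene carbon C8 and the vinyl carbon C5. C6 is thus a stereocentre, drawn here in one configuration.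

A card of this reaction's class is counted over 55 reactions that we have computed ourselves, each with a path that joins its two ends; each is, as drawn, a Claisen-type [3,3]-sigmatropic rearrangement of an allyl vinyl or allyl aryl ether, sulfide or amine; all of them are computed here along the path that passes through a chair-shaped saddle point, start from a 6-substituted allyl vinyl ether, and vary in the (E) group on the end carbon of the allyl part. At ωB97M-V/def2-TZVP//B3LYP-D3(BJ)/def2-SVP in the gas phase, all energies are electronic; a barrier counts from the minimum at the reactant end of the path. The card's barriers have a median of 31.7 kcal/mol; eight of ten lie between 31.0 kcal/mol and 32.4 kcal/mol. Tried on its own members, each left out in turn, the median of the others misses the calculated barrier by 0.4 kcal/mol on the mean; 100% of these estimates lie within two kcal/mol. The card's estimate for this reaction, made without it, comes to 31.7 kcal/mol. The calculation gives a barrier of 31.1 kcal/mol. Among the card's barriers this one lies at the lower edge of the span that holds eight of ten. The estimate missed by 0.6 kcal/mol, too high; that is about as large as the card's mean error of 0.4 kcal/mol. At the saddle point, for C8-C6 eight of ten of the card's reactions have 2.33 Å to 2.39 Å, the card estimates 2.37 Å, and the calculation gives 2.35 Å; for O4-C7 eight of ten of the card's reactions have 1.92 Å to 2.02 Å, the card estimates 1.97 Å, and the calculation gives 1.97 Å. The saddle point is central, judged by how far the bond changes have come.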